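Could you walk me through this step, atom by atom, and tell me what its reaction energy looks like?

Gladly; start with the drawing and with what sits at the reacting atoms: `C[c:9]1c(=O)o[cH:7][cH:3][cH:2]1.CO[C:4]#[C:5]C>>CO[C:4]1=[C:5](C)[C@@H:7]2OC(=O)[C@@:9]1(C)[CH:2]=[CH:3]2`

As drawn, from left to right, this step is a Diels-Alder reaction of a 2-pyrone with an alkyne.

In the pyrone `C[c:9]1[cH:2][cH:3][cH:7]oc1=O`, C9 carries a methyl group and stands next to the carbonyl carbon of the ring ester. C7 carries one hydrogen and stands next to the ring oxygen. C2 and C3, with one hydrogen each, link C9 to C7 along the other side of the ring. In the alkyne `C[C:5]#[C:4]OC`, C4 carries a methoxy group and C5 carries a methyl group.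

The product is `CO[C:4]1=[C:5](C)[C@H:7]2[CH:3]=[CH:2][C@:9]1(C)C(=O)O2`. On this side there are two new bonds: C9-C4 forms and C7-C5 forms. No bond between two atoms is gone. C9 now has four neighbours: the methyl carbon, the carbonyl carbon, C2 and C4. C7 has the hydrogen, the ring oxygen, C3 and C5. C9-C2 drops to a single bond, C3-C7 drops to a single bond, and C2-C3 rises to a double bond. C4-C5, a triple bond in the alkyne, is a double bond in the product. The carbon ring C9, C4, C5, C7, C3, C2 has six members, and the ester group spans it from C9 to C7 as a bridge.

The energies are electronic, in the gas phase; a reaction energy is the difference between the separate, relaxed molecules of the two sides; the geometries come from B3LYP-D3(BJ)/def2-SVP and stay the same at both levels. This step's reaction energy is -39.9 kcal/mol at B3LYP-D3(BJ)/def2-SVP and -43.7 kcal/mol at ωB97M-V/def2-TZVP: a shift of -3.8 kcal/mol. Within the class, over 389 counted steps, shifts run from -3.2 kcal/mol to -1.2 kcal/mol in eight cases of ten, with a median of -2.1 kcal/mol; among those counted, this step lies under that span. For a further step of this class, the estimate of the reaction energy at ωB97M-V/def2-TZVP is the value at B3LYP-D3(BJ)/def2-SVP less 2.1 kcal/mol, with a margin of 1.1 kcal/mol, as far as that span reaches from the median; the margin is on the shift between the two levels alone, not on how accurate either level is. On this step: -39.9 kcal/mol less 2.1 kcal/mol gives -42.0 kcal/mol, where ωB97M-V/def2-TZVP gives -43.7 kcal/mol; 1.7 kcal/mol apart, outside the margin.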